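`CC(=O)c1ccc([C:2](=O)[O:3]/[CH:4]=[CH:1]\[C:7](C)=[O:9])cc1>>CC(=O)c1ccc([C:2](=O)[O:9]/[C:7](C)=[CH:1]\[CH:4]=[O:3])cc1`

`CCC[C:2](=O)[O:3]/[CH:4]=[CH:1]\[C:7](C)=[O:9]>>CCC[C:2](=O)[O:9]/[C:7](C)=[CH:1]\[CH:4]=[O:3]`

As drawn, from left to right, either reaction is a 1,5-shift of an acyl group between the two oxygens of an enol ester of a 1,3-dicarbonyl compound.

The 4-acetylphenyl member and the propyl member share one chain of five atoms: O3, C4, C1, C7 and O9. In each reactant, O3 is an ester oxygen bonded to the acyl carbon C2 and to the vinylic carbon C4. C4 is double-bonded to C1, C1 is single-bonded to C7, and C7 is a ketone carbon that bears a methyl group and the carbonyl oxygen O9. C4 and C1 each carry one hydrogen. C2 has a carbonyl oxygen of its own, which carries no label and keeps its double bond. In both reactions O9-C2 forms and O3-C2 breaks in the same step, and the acyl group changes its oxygen. Along the chain, C1-C4 drops to a single bond, C7-C1 rises to a double bond, C4-O3 rises to a double bond and O9-C7 drops to a single bond. The one group that differs stands directly on C2, the atom shared by the bond that forms and the bond that breaks. In the 4-acetylphenyl member it is a benzene ring bearing an acetyl group para to C2, and that acetyl group stays as drawn through the reaction. In the propyl member it is an unbranched chain of three carbons. Each product is an isomer of its reactant: an enol ester in which O9 carries the acyl group, C7 bears the methyl group and is double-bonded to C1, and C4 and O3 form an aldehyde group.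

Each structure is optimised at B3LYP-D3(BJ)/def2-SVP, and the harmonic frequencies are computed on it at the same level; all barriers here come from one level, B3LYP-D3(BJ)/def2-SVP, in the gas phase; a barrier means, for both members, the height above the reactant at its lowest located minimum; which barrier is the lower is said only for gaps over 1.0 kcal/mol; a free energy here means 298.15 K and an ideal gas at 1 atm for every molecule. The 4-acetylphenyl member's barrier stands at 18.9 kcal/mol and the propyl member's at 14.5 kcal/mol in electronic energy; the propyl member's is the lower by 4.4 kcal/mol. The 4-acetylphenyl member comes to a barrier of 18.9 kcal/mol in free energy, the propyl member to one of 15.2 kcal/mol; the gap is 3.7 kcal/mol, and the lower barrier is the propyl member's. The barriers move by 0.0 kcal/mol for the 4-acetylphenyl member and by +0.7 kcal/mol for the propyl member between electronic energy and free energy; taken as the propyl member's barrier less the 4-acetylphenyl member's, the gap is -4.4 kcal/mol in electronic energy and -3.7 kcal/mol in free energy, a move of 0.7 kcal/mol. With 311 pairs of 235 reactions of this class counted, barriers move by 0.6 kcal/mol in the median, gaps by 0.4 kcal/mol, each taken without its sign; in eight of ten pairs the gap moves by 0.7 kcal/mol at most; among the 175 pairs with a called gap in electronic energy the order is the same in free energy for 148, the other way round for none and too close to call for 27; the count takes in this pair too. If a further pair of this class is in question, the gap in electronic energy carries over to free energy as it is, within 0.7 kcal/mol in eight cases of ten; the barriers themselves move somewhat further: 0.6 kcal/mol in the median against 0.4 kcal/mol, less than twice as far; how true the harmonic treatment is lies outside these numbers. For this pair the gap's move is 0.7 kcal/mol: within the 0.7 kcal/mol that covers eight cases of ten; and the order stands: the lower barrier is the propyl member's in electronic energy and in free energy.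

How often such an estimate holds was counted on some computed cases of the class; for further cases it may hold less often.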